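What can be trusted before any calculation is the drawing itself: `CCC[C:6]([CH:7]=[CH2:3])=[CH2:8].N#C[C:2]#[CH:1]>>CCC[C:6]1=[CH:7][CH2:3][CH:1]=[C:2](C#N)[CH2:8]1`. A propyl group sits on C6, the inner carbon next to the methylene end C8. C7 carries one hydrogen and stands next to the other methylene end, C3. On the second molecule, a cyano group stands on C2, while C1 carries a hydrogen. What must change? C3-C1 and C8-C2 form, C7-C6 rises to a double bond, C1-C2 drops from a triple to a double bond, and C3-C7 and C6-C8 drop to single bonds. The product holds a ring of six carbons.

As drawn, from left to right, this step is a Diels-Alder reaction with an alkyne as the dienophile.

What should such a pair cost? The forecaster expected the cyano group to lower the empty orbital of the alkyne. It reasoned that the linear triple bond would have to bend. The forecaster argued that an alkyne should react less readily than a comparable alkene. For the energy released, the forecaster reasoned that two new sigma bonds should more than repay the pi bonds given up. It expected the weak pi component of the triple bond to add to that gain. The forecaster thought that new conjugation with the ring double bond would partly replace what the cyano group lost.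

A sceptic must ask what any number is counted against. Unless the sentence names something else, read every energy as electronic energy at ωB97M-V/def2-TZVP on geometries from B3LYP-D3(BJ)/def2-SVP in the gas phase and every barrier as measured from the separated molecules.

On that footing, the calculation reports a barrier that comes to 18.2 kcal/mol in electronic energy above the separated molecules at ωB97M-V/def2-TZVP//B3LYP-D3(BJ)/def2-SVP in the gas phase. The blind forecast of 19.0 kcal/mol for the barrier in electronic energy above the separated molecules at ωB97M-V/def2-TZVP//B3LYP-D3(BJ)/def2-SVP in the gas phase turned out 0.8 kcal/mol too high, which counts as a hit.

Is that the barrier, though, or only one reading of it? Vibrations enter next, with a barrier that comes to 19.2 kcal/mol in electronic energy with zero-point energy above the separated molecules at ωB97M-V/def2-TZVP//B3LYP-D3(BJ)/def2-SVP in the gas phase. The next kind of energy yields a barrier that comes to 18.5 kcal/mol in enthalpy above the separated molecules at ωB97M-V/def2-TZVP//B3LYP-D3(BJ)/def2-SVP in the gas phase. Then comes a barrier that comes to 30.4 kcal/mol in free energy (harmonic, 1 atm) above the separated molecules at ωB97M-V/def2-TZVP//B3LYP-D3(BJ)/def2-SVP in the gas phase. Treating the low modes separately gives a barrier that comes to 30.9 kcal/mol in free energy (low modes after Grimme, 1 atm) above the separated molecules at ωB97M-V/def2-TZVP//B3LYP-D3(BJ)/def2-SVP in the gas phase.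

What does the reference state change? A standard state fixes the concentration or pressure at which each species is counted, and for a dissolved species it is a set molar concentration. On that reference, the harmonic treatment has a barrier that comes to 28.5 kcal/mol in free energy (harmonic, 1 M) above the separated molecules at ωB97M-V/def2-TZVP//B3LYP-D3(BJ)/def2-SVP in the gas phase. The Grimme treatment has a barrier that comes to 29.0 kcal/mol in free energy (low modes after Grimme, 1 M) above the separated molecules at ωB97M-V/def2-TZVP//B3LYP-D3(BJ)/def2-SVP in the gas phase.

And must the count start from separated molecules? The two partners also form a complex, which offers a second zero. From there, the calculation reports a barrier that comes to 18.7 kcal/mol in electronic energy above the complex of the two partners at ωB97M-V/def2-TZVP//B3LYP-D3(BJ)/def2-SVP in the gas phase. The same zero carries a barrier that comes to 21.7 kcal/mol in free energy (harmonic, 1 atm) above the complex of the two partners at ωB97M-V/def2-TZVP//B3LYP-D3(BJ)/def2-SVP in the gas phase.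

How far apart do the two zeros lie? Counted from the complex of the two partners the barrier in electronic energy at B3LYP-D3(BJ)/def2-SVP in the gas phase is 1.5 kcal/mol higher than counted from the separated molecules. The depth of the complex is no sharp number here: in a double-zeta basis close partners borrow each other's basis functions, and that lowers both the complex and the transition state by a few kcal/mol against the separated molecules.

Where does the step lead? The two sides show a -69.6 kcal/mol reaction energy in electronic energy between the separate, relaxed molecules of the two sides at ωB97M-V/def2-TZVP//B3LYP-D3(BJ)/def2-SVP in the gas phase. The path has a -69.2 kcal/mol reaction energy in electronic energy between the minima at the two ends of the path at ωB97M-V/def2-TZVP//B3LYP-D3(BJ)/def2-SVP in the gas phase. Its geometry method finds a -68.3 kcal/mol reaction energy in electronic energy between the minima at the two ends of the path at B3LYP-D3(BJ)/def2-SVP in the gas phase. The blind forecast of -52.0 kcal/mol for the reaction energy in electronic energy between the separate, relaxed molecules of the two sides at ωB97M-V/def2-TZVP//B3LYP-D3(BJ)/def2-SVP in the gas phase turned out 17.6 kcal/mol too high.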